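Bonds to break and make in `N[CH:2]1[NH:1][C:7](=O)[CH2:3]1>>[H]/[N:1]=[CH:2]\N.O=[C:7]=[CH2:3]`: C2-C3 breaks, N1-C7 breaks, C3-C7 rises to a double bond and C2-N1 rises to a double bond. The steps of one class all share one pattern of changing bonds between the same elements; in this step a carbon-carbon bond breaks, a carbon-nitrogen bond breaks, a carbon-carbon single bond becomes a double bond and a carbon-nitrogen single bond becomes a double bond; the members are steps that start from one molecule, taken from two public data sets and computed anew. Of a structure only the changing bonds, and which of them have an atom in common, decide on membership; 9 non-hydrogen atoms is the largest member's size.

The reactant is one small molecule, a beta-lactam: a ring of four atoms, running N1, C2, C3, C7 and back to N1. N1 is the amide nitrogen and carries one hydrogen. C7 is the carbonyl carbon, with its oxygen outside the ring. C3 is a methylene group between C7 and C2. C2 carries one hydrogen and an amino group, the only substituent on the ring apart from the carbonyl oxygen. All four ring atoms are reacting atoms. The two bonds that break have no atom in common: C2-C3 joins the amino-bearing carbon to the methylene carbon, and N1-C7 is the amide bond. At the saddle point the reacting atoms form a ring of four atoms. The products are two separate molecules: ketene, whose C3-C7 double bond is new and whose C7 now bears its oxygen and C3 alone, and formamidine, whose new C2-N1 double bond leaves C2 with its hydrogen and amino group and N1 with its hydrogen.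

In this class one molecule passes through the saddle point; its barriers here are measured from the minimum at the reactant end of the path, at B3LYP-D3(BJ)/def2-SVP, on that level's own geometries and harmonic frequencies, the gas ideal at 1 atm, 298.15 K. A free energy of activation holds more than the electronic barrier: the changes in zero-point energy and thermal enthalpy, and the entropy change times minus the temperature. This step's barrier: 44.5 kcal/mol in electronic energy, 42.6 kcal/mol in free energy; the correction is -1.9 kcal/mol. 77 steps counted for the class: a median correction of -3.5 kcal/mol, four in five between -4.7 kcal/mol and -2.2 kcal/mol; this step's correction lies over that range. To estimate a further step of this class, take 3.5 kcal/mol off its electronic barrier and expect to be within 1.3 kcal/mol, as for at least four in five counted steps. Applied here the rule yields 41.0 kcal/mol, the calculation 42.6 kcal/mol; that leaves 1.6 kcal/mol, which is outside the margin.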